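Which bonds have to be made and broken? You can read them off the labels in `Fc1cccc([NH2+:9][BH3-:7])c1.C/[CH:5]=[N:8]/C>>Fc1cccc([NH:9][BH2:7])c1.C[CH2:5][NH:8]C`: H9-N8 and H7-C5 are new on the product side, H9-N9 and B7-H7 are gone. The step drawn here, read from left to right, is a transfer of two hydrogens from an amine borane to an imine. Now the left side, molecule by molecule. What do you have there? One reactant is the amine borane, with a formal plus charge on N9 and a formal minus charge on B7. The other is the imine, and its C5-N8 is drawn as a double bond. What sits at the reacting atoms? On N9 you find a phenyl ring with a fluorine meta to the nitrogen, and C5 and N8 each carry one methyl group. The hydrogen taken from N9, H9, ends on a nitrogen again, at N8; the one taken from B7, H7, ends on carbon, at C5. Now the right side. One product is `[BH2:7][NH:9]c1cccc(F)c1`, with no formal charge on N9 or B7. The other is `C[CH2:5][NH:8]C`, ethylmethylamine. Its C5-N8 drops to a single bond. You are looking at C5 as the methylene carbon of an ethyl group and at N8 as the nitrogen of a secondary amine.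

Both reaction energies are differences between the separate, relaxed molecules of the two sides, product side less reactant side; geometries, harmonic frequencies and energies are all computed at B3LYP-D3(BJ)/def2-SVP in the gas phase; throughout this class two molecules become two others. The correction of this step is +2.4 kcal/mol: its reaction energy is -31.5 kcal/mol in electronic energy and -29.1 kcal/mol with zero-point energy. Zero-point energy is what vibrations hold even at absolute zero: the correction is the product side's zero-point energy less the reactant side's. Leaving the class aside and counting all 2,071 computed steps in which two molecules become two others, none larger than 23 non-hydrogen atoms, around a median of +1.2 kcal/mol, four in five of the corrections lie from -0.2 kcal/mol to +1.8 kcal/mol; for a similar step of a class not counted here: add 1.2 kcal/mol to its electronic reaction energy; margin 1.4 kcal/mol. A step run backwards has the opposite correction, though, so that estimate holds only for steps like those counted. In this one class 127 steps are counted: median correction +1.7 kcal/mol, four fifths of them between +1.3 kcal/mol and +2.1 kcal/mol; this step's own correction lies over that range. The finer rule puts the reaction energy with zero-point energy of a further step of the class at its electronic reaction energy plus 1.7 kcal/mol, margin 0.4 kcal/mol, that range's farthest reach from its median; neither margin says how accurate a reaction energy is at this level: each measures the spread of the correction. For this step the count of molecules alone leads to -30.3 kcal/mol, the calculation to -29.1 kcal/mol: a gap of 1.2 kcal/mol, inside the count's margin of 1.4 kcal/mol. By the class's median, -31.5 kcal/mol plus 1.7 kcal/mol, the estimate for this step is -29.8 kcal/mol: a gap of 0.7 kcal/mol to the computed -29.1 kcal/mol, outside the class's margin of 0.4 kcal/mol; here the class's rule comes nearer.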